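`Fc1cccc([C@@H:9]([O:4][CH:7]=[CH2:1])[CH:6]=[CH2:5])c1`

A: Start with the ring of six reacting atoms: C1, C7, O4, C9, C6, C5. In `Fc1cccc([C@@H:9]([O:4][CH:7]=[CH2:1])[CH:6]=[CH2:5])c1` five of the links are already there, and C1 and C5, the two methylene ends, are unlinked.
B: Then which bonds have to change to reach `Fc1cccc(/[CH:9]=[CH:6]\[CH2:5][CH2:1][CH:7]=[O:4])c1`?
A: C1-C5 forms and O4-C9 breaks. Around them, C7-O4 rises to a double bond, giving the aldehyde, and C9-C6 rises to a double bond next to the fluorophenyl ring. C1-C7 drops to a single bond, and C6-C5 drops to a single bond.
B: And the shape of that ring at the saddle point?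
A: A chair.
B: Fine. How high is the barrier, and what exactly does that word stand for here?
A: A convention has to come before any value: the level is ωB97M-V/def2-TZVP//B3LYP-D3(BJ)/def2-SVP in the gas phase and the energies are given in electronic energy, unless something else is named; a barrier is counted from the reactant at its lowest located minimum.
B: In that convention, then?
A: For this saddle point the calculation finds a barrier in electronic energy above the reactant at its lowest located minimum at ωB97M-V/def2-TZVP//B3LYP-D3(BJ)/def2-SVP in the gas phase that comes to 32.2 kcal/mol.
B: From where else can the climb be counted?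
A: From the minimum in which the path itself ends on the reactant side. Counted that way, the same saddle point has a barrier in electronic energy above the minimum at the reactant end of the path at ωB97M-V/def2-TZVP//B3LYP-D3(BJ)/def2-SVP in the gas phase that comes to 28.7 kcal/mol.
B: So two starting points, two values, one saddle point. Now leave the starting point alone. What do other levels make of the same geometries?
A: Side by side, keeping the structures of the saddle point and of the minima on both sides as B3LYP-D3(BJ)/def2-SVP gave them, the barrier in electronic energy above the reactant at its lowest located minimum in the gas phase is 25.4 kcal/mol at B3LYP-D3(BJ)/def2-SVP, 32.9 kcal/mol at ωB97X-D/def2-SVP, 32.1 kcal/mol at ωB97X-D/def2-TZVP and 32.2 kcal/mol at ωB97M-V/def2-TZVP.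
B: How do the two ωB97X-D entries stand against the geometry's own level?
A: With the small basis, in electronic energy in the gas phase, the change from B3LYP-D3(BJ)/def2-SVP to ωB97X-D/def2-SVP//B3LYP-D3(BJ)/def2-SVP raises the barrier, counted from the reactant at its lowest located minimum, by 7.5 kcal/mol.
B: And with the triple-zeta basis?
A: There, in electronic energy in the gas phase, the change from B3LYP-D3(BJ)/def2-SVP to ωB97X-D/def2-TZVP//B3LYP-D3(BJ)/def2-SVP raises the barrier, counted from the reactant at its lowest located minimum, by 6.7 kcal/mol.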